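Note to self, the step is `O=S(=O)(c1ccccc1)[CH:3]=[N+:5]=[N-:6].CO[C:1]#[CH:9]>>CO[C:1]1=[CH:9][C@H:3](S(=O)(=O)c2ccccc2)[N:5]=[N:6]1`. Groups first. On the diazo side, C3 carries one hydrogen and a sulfonyl group with a phenyl ring on sulfur, and C3 is joined to N5, which is joined to the end nitrogen N6. On the alkyne side, C1 carries the methoxy group through oxygen, and C9 is the terminal carbon with its hydrogen.

As drawn, from left to right, this step is a 1,3-dipolar cycloaddition of a diazo compound to an alkyne.

Reading across the arrow, two bonds form. C3-C9 is a new bond, and N6-C1 closes the ring, so the product has a ring of five atoms: C1, C9, C3, N5 and N6. The sulfonyl group stays on C3, at one end of C3-C9, and the methoxy group stays on C1, at one end of N6-C1. C3-N5 drops to a single bond. C9-C1 is drawn triple on the left and double on the right.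

At the saddle point, the reacting atoms form a ring of five atoms. That structure and the minima on both sides were optimised at B3LYP-D3(BJ)/def2-SVP, and each of the other levels is a single point on those structures. So what is open: how high is this saddle point at each level, and by how much does each single point shift the barrier?

Energies are given in electronic energy at B3LYP-D3(BJ)/def2-SVP in the gas phase, unless something else is named, and a barrier is counted from the separated molecules. Take the level with the same basis set first, then the level with another functional and another basis set. Set against B3LYP-D3(BJ)/def2-SVP, B3LYP/def2-SVP//B3LYP-D3(BJ)/def2-SVP raises the barrier, counted from the separated molecules, by 10.4 kcal/mol, both in electronic energy in the gas phase. Next, set against B3LYP-D3(BJ)/def2-SVP, ωB97X-D/6-311+G(d,p)//B3LYP-D3(BJ)/def2-SVP raises the barrier, counted from the separated molecules, by 5.3 kcal/mol, both in electronic energy in the gas phase.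

And the barriers themselves? Keeping the structures of the saddle point and of the minima on both sides as B3LYP-D3(BJ)/def2-SVP gave them, the barrier in electronic energy above the separated molecules in the gas phase is 11.8 kcal/mol at B3LYP-D3(BJ)/def2-SVP, 22.3 kcal/mol at B3LYP/def2-SVP and 17.2 kcal/mol at ωB97X-D/6-311+G(d,p).

Now the reaction energies, starting again from the level of the optimised structures. For the step as drawn, the calculation has a reaction energy of -67.3 kcal/mol in electronic energy between the separate, relaxed molecules of the two sides at B3LYP-D3(BJ)/def2-SVP in the gas phase. The first single point comes to a reaction energy of -58.8 kcal/mol in electronic energy between the separate, relaxed molecules of the two sides at B3LYP/def2-SVP//B3LYP-D3(BJ)/def2-SVP in the gas phase. The second single point comes to a reaction energy of -68.0 kcal/mol in electronic energy between the separate, relaxed molecules of the two sides at ωB97X-D/6-311+G(d,p)//B3LYP-D3(BJ)/def2-SVP in the gas phase.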